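`c1cc([C@H:1]2[CH:3]=[CH:8][CH2:7][N:9]=[N:6]2)co1>>c1cc(/[CH:1]=[CH:3]/[CH:8]=[CH2:7])co1.[N:6]#[N:9]`

`COC[C@H:1]1[CH:3]=[CH:8][CH2:7][N:9]=[N:6]1>>COC/[CH:1]=[CH:3]/[CH:8]=[CH2:7].[N:9]#[N:6]`

The pair shown is made of two reactions of a single class: from left to right as drawn, a retro-Diels-Alder loss of dinitrogen from a 3,6-dihydropyridazine to a diene each time.

The single change between the two structures is the group on C1: a 3-furyl group in the 3-furyl member, a methoxymethyl group in the methoxymethyl member. Each left-hand side is one molecule, a six-membered ring of four carbons and two nitrogens. Its ring atoms run C1, C3, C8, C7, N9, N6 and back to C1, with double bonds at C3-C8 and N9-N6. Each right-hand side is two molecules: an open-chain diene with the atoms C1, C3, C8, C7 in that sequence, and dinitrogen, made of N6 and N9. In both reactions, two bonds are gone on the right-hand side, C1-N6 and C7-N9. C1-C3 and C8-C7 each rise to a double bond, C3-C8 drops to a single bond, and N9-N6 rises to a triple bond. In each member the group sits directly on C1, an atom whose bonds change, on both sides. On the right-hand side C1 is one terminus of the diene and carries the group; C7, the methylene end, is the other terminus.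

A reaction energy is, for both members, the difference between the separate, relaxed molecules of the two sides, left-hand side subtracted from right-hand side; what is compared throughout is the reaction energy at B3LYP-D3(BJ)/def2-SVP in the gas phase; structures are not part of the comparison: reactants and products are those of B3LYP-D3(BJ)/def2-SVP, and so are the harmonic frequencies; which member has the lower, that is the more negative, reaction energy is said only for differences above 1.0 kcal/mol; the conditions behind a free energy are an ideal gas at 1 atm for each molecule, and 298.15 K; both reactions split one molecule into two; the entropy gained with the new free motion enters only the free energy, with a minus sign.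

In electronic energy, -39.1 kcal/mol is computed as the reaction energy of the 3-furyl member, -31.6 kcal/mol as that of the methoxymethyl member: the 3-furyl member is lower in reaction energy by 7.5 kcal/mol.

The 3-furyl member has a reaction energy of -54.0 kcal/mol in free energy, the methoxymethyl member one of -47.3 kcal/mol; the 3-furyl member's reaction energy is the lower of the two, by 6.7 kcal/mol.

The methoxymethyl member's reaction energy less the 3-furyl member's equals the energy of an exchange on paper, in which the methoxymethyl member's reaction runs forwards and the 3-furyl member's backwards.

As the kind of energy changes, the 3-furyl member's reaction energy shifts by -14.9 kcal/mol, the methoxymethyl member's by -15.7 kcal/mol; the difference reads +7.5 kcal/mol in electronic energy and +6.7 kcal/mol in free energy and so changes by 0.8 kcal/mol.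

For this class the count runs over 315 pairs, which draw on 253 reactions: by size, reaction energies shift by 14.8 kcal/mol in the median and differences change by 0.4 kcal/mol; eight in ten differences change by no more than 0.8 kcal/mol; of 240 pairs with a lower member in electronic energy, that member is still the lower in free energy in 216, the other one in none, and the call is too close in 24; this pair is part of that count.

If the pair is a new one of this class, the difference in free energy can be put equal to the one in electronic energy, a rule that is off by 0.8 kcal/mol or less eight times out of ten; the lower member stays the lower in 216 of 240 pairs that can be ranked; for a single reaction energy the median shift is 14.8 kcal/mol, two times the difference's 0.4 kcal/mol or more; what is measured is the change of the kind of energy, not the error of the harmonic treatment.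

Held against that rule, this pair's difference changes by 0.8 kcal/mol, within the rule's 0.8 kcal/mol; the 3-furyl member stays the lower member, in electronic energy and in free energy.

How often such an estimate holds was counted on some computed cases of the class; for further cases it may hold less often.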